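Cyclopentyl member: `C1CCC([C:3](/[CH:6]=[CH:9]\[CH:2]=[CH2:1])=[CH2:8])C1>>C1CCC([C:3]2=[CH:6][CH:9]=[CH:2][CH2:1][CH2:8]2)C1`

Phenoxy member: `c1ccc(O[C:3](/[CH:6]=[CH:9]\[CH:2]=[CH2:1])=[CH2:8])cc1>>c1ccc(O[C:3]2=[CH:6][CH:9]=[CH:2][CH2:1][CH2:8]2)cc1`

The pair shown is made of two reactions of a single class: from left to right as drawn, a 6 pi electrocyclic ring closure each time.

One thing separates the two members: the group on C3. In the cyclopentyl member, a carbon of the five-membered ring is bonded to C3. In the phenoxy member, an oxygen is bonded to C3, and that oxygen carries the benzene ring. On the left-hand side of each reaction stands an open chain of six carbons, running C1, C2, C9, C6, C3, C8, with double bonds at C1-C2, C9-C6 and C3-C8. On the right-hand side stands a six-membered carbon ring with two double bonds. The bond changes read the same for both members. C1-C8 forms, and this new bond closes the ring. C1-C2 drops to a single bond. C9-C6 drops to a single bond. C3-C8 drops to a single bond. C2-C9 rises to a double bond. C6-C3 rises to a double bond. On the left-hand side, the group sits directly on C3, an atom whose bonds change. On the right-hand side it sits on that same atom, now a ring atom, next to C8, an end of the new bond.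

A reaction energy is, for both members, the difference between the reactant and the product, each at its lowest located minimum, left-hand side subtracted from right-hand side; in the solvent model no structure is relaxed again: reactants and products stand as optimised in the gas phase; lower means more negative or less positive, and a lower member is named only where the two differ by more than 1.0 kcal/mol; neither the kind of energy nor the level changes: each number is an electronic reaction energy at B3LYP-D3(BJ)/def2-SVP.

In the gas phase, -21.2 kcal/mol is computed as the reaction energy of the cyclopentyl member, -19.0 kcal/mol as that of the phenoxy member, so that the cyclopentyl member lies 2.2 kcal/mol lower.

The cyclopentyl member's reaction energy in a conductor-like polarizable continuum model of toluene amounts to -21.0 kcal/mol, the phenoxy member's to -18.9 kcal/mol; the two differ by 2.1 kcal/mol, with the cyclopentyl member the lower.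

The phenoxy member's reaction energy less the cyclopentyl member's equals the energy of an exchange on paper, in which the phenoxy member's reaction runs forwards and the cyclopentyl member's backwards.

On going from the gas phase to the conductor-like model of toluene the reaction energy of the cyclopentyl member shifts by +0.2 kcal/mol, the one of the phenoxy member by +0.1 kcal/mol; the difference reads +2.2 kcal/mol in the gas phase and +2.1 kcal/mol in the conductor-like model of toluene and so changes by 0.1 kcal/mol.

The count for this class covers 108 pairs built from 88 reactions: the median sizes are 0.2 kcal/mol for the shift of a reaction energy and 0.1 kcal/mol for the change of a difference; in eight pairs out of ten the change stays at 0.3 kcal/mol or less; of 81 pairs with a lower member in the gas phase, that member is still the lower in the conductor-like model of toluene in 77, the other one in none, and the call is too close in 4; this pair was itself counted.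

Looking ahead to the next pair of this class, take the difference as it stands in the gas phase and use that value in the conductor-like model of toluene: eight pairs out of ten stay within 0.3 kcal/mol; in 77 of the 81 ranked pairs the lower member stays the same; one reaction energy alone shifts by 0.2 kcal/mol in the median, at least double the 0.1 kcal/mol of a difference; the 0.3 kcal/mol reflects how the differences scatter, not how accurate the continuum model is.

In this pair the difference changes by 0.1 kcal/mol, within the rule's 0.3 kcal/mol; the ranking is the same both times: the cyclopentyl member lies lower in the gas phase and in the conductor-like model of toluene.

How often such an estimate holds was counted on some computed cases of the class; for further cases it may hold less often.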